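`C=CC[N+:4](=[CH2:6])[O-:2].CC(=O)O[CH:3]=[CH2:7]`

Look at C6-C3 and O2-C7, the two bonds you have to make, in the reaction as drawn: `C=CC[N+:4](=[CH2:6])[O-:2].CC(=O)O[CH:3]=[CH2:7]>>C=CC[N:4]1[CH2:6][C@@H:3](OC(C)=O)[CH2:7][O:2]1`. As drawn, from left to right, this step is a 1,3-dipolar cycloaddition of a nitrone to an alkene.

What is the first molecule? It is the nitrone, with N4 at its centre: formally positive, bonded to the formally negative O2, joined to the methylene carbon C6 by a double bond, and carrying an allyl group. And the second? That is vinyl acetate, where C3 bears the acetoxy group and one hydrogen, and C7 is the methylene end of the double bond C3-C7. Which end meets which? The carbon of the nitrone meets the carbon with the acetoxy group, and the oxygen of the nitrone meets the methylene end. C6-N4 drops to a single bond, and C3-C7 drops to a single bond. What becomes of the formal charges? The product has none, with N4 and O2 both neutral as drawn. Its five-membered ring runs through N4, C6, C3, C7 and O2, with the allyl group on N4 and the acetoxy group on C3, a stereocentre as drawn.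

Every structure stays as optimised in the gas phase; a solvent model changes the energy alone; as its zero a barrier has the separated molecules; all barriers rest on electronic energies from B3LYP-D3(BJ)/def2-SVP. In a conductor-like polarizable continuum model of acetonitrile this step's barrier is 9.5 kcal/mol; in the SMD (solvation model based on density) continuum model of acetonitrile it is 8.3 kcal/mol; that makes a shift of -1.2 kcal/mol. Looking at all 513 counted steps of this class, this change of model moves the barrier by -0.6 kcal/mol in the median; -1.0 kcal/mol to -0.1 kcal/mol covers eight of ten steps; this step belongs to those counted and lies below that span. For a further step that belongs to this class, the barrier in the conductor-like model of acetonitrile less 0.6 kcal/mol serves as the estimate of the one in the SMD model of acetonitrile, the margin being 0.5 kcal/mol, the span's greatest distance from the median; the margin is on the shift alone, not on how true either model is; with 0.5 kcal/mol of margin on 0.6 kcal/mol, eight cases of ten share the sign of the shift, while its size runs from -1.0 kcal/mol to -0.1 kcal/mol. For the step at hand, 9.5 kcal/mol less 0.6 kcal/mol gives 8.9 kcal/mol; computed in the SMD model of acetonitrile, the barrier is 8.3 kcal/mol; the two lie 0.6 kcal/mol apart, outside the margin; had nothing been taken off, 1.2 kcal/mol would lie between the two.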